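In the reactant `[H]/N=C\[CH:8]=[CH:7]\[N:2](C)/C(C)=N/[H]` the nitrogen N2 bears three groups: a methyl group, the carbon of an amidine unit, and the vinyl carbon C7. C7 is doubly bonded to C8, and C8 in turn carries an imine group. The atoms N2, C7 and C8 thus stand in a row, joined by N2-C7 and C7-C8.

What has to happen? In the product `[H]/N=C\[C@H:8]1[CH-:7][N@@+:2]1(C)/C(C)=N/[H]` the bond N2-C8 forms, so a ring of three atoms closes. As drawn, C7-C8 drops to a single bond. N2 now has four substituents and a formal positive charge, while C7 is drawn with a formal negative charge, inside the ring and next to N2.

What would one expect from these structures alone? The forecaster reasoned that the nitrogen lone pair would be shared with the amidine and with the vinyl group in the reactant, and that this stabilization would be given up on ring closure. It reasoned that the negative charge on C7 would get no help from the imine group, since that group stands on the other carbon. The forecaster concluded that the product should lie high above the reactant, and that the transition state should therefore come late. It expected a very high barrier. The forecaster thought that a single forming bond would leave no second event to separate from it, so the path should run in one stage.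

Two conventions are needed for following the path. On the energies: unless something else is named, an energy here is an electronic energy at B3LYP-D3(BJ)/def2-SVP in the gas phase, and a barrier is counted from the minimum at the reactant end of the path. On the bonds: by bond order is meant the Wiberg bond order in the IAO basis.

Where is the top of the path, and how does the new bond stand there? The calculation gives that at 62% of the stretch of the path in which the bonds change the electronic energy at B3LYP-D3(BJ)/def2-SVP in the gas phase is 92.1 kcal/mol above the minimum at the reactant end of the path, with N2-C8 at 1.74 Å (bond order 0.60).

How high is the climb? The calculation gives a 92.1 kcal/mol barrier in electronic energy above the minimum at the reactant end of the path at B3LYP-D3(BJ)/def2-SVP in the gas phase. Beside it stands an 88.1 kcal/mol barrier in electronic energy above the minimum at the reactant end of the path at ωB97M-V/def2-TZVP//B3LYP-D3(BJ)/def2-SVP in the gas phase. On the height: the blind forecast of 58.0 kcal/mol for the barrier in electronic energy above the minimum at the reactant end of the path at B3LYP-D3(BJ)/def2-SVP in the gas phase came out 34.1 kcal/mol too low.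

What of the position of the top? On this point, the blind forecast that the transition state would be late holds: judged by how far the bond changes have come, the transition state is late.

What is left beyond the top? The thing to look at is the ring bond from N2 to C8 and the energy close to the product end of the stretch. The calculation gives that at 98% of the stretch of the path in which the bonds change the electronic energy at B3LYP-D3(BJ)/def2-SVP in the gas phase is 88.9 kcal/mol above the minimum at the reactant end of the path, with N2-C8 at 1.57 Å (bond order 0.80).

Does the path show anything apart from this one passage? On the shape of the path: the blind forecast that the path would run in one stage holds: the path runs in one stage.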